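We begin with the ring of atoms in which the bonds change, and we draw it straight from the reaction: `CC/[CH:8]=[N+:2](/C)[CH2-:5].CC[C:6]#[CH:1]>>CC[C@@H:8]1[N:2](C)[CH2:5][C:6](CC)=[CH:1]1`. The reacting atoms are C8, N2 and C5 on the one partner, C1 and C6 on the other, and at the saddle point they form a ring of five atoms. As drawn, from left to right, this step is a 1,3-dipolar cycloaddition of an azomethine ylide to an alkyne.

Let us read the drawing slowly. N2 carries a positive formal charge and a methyl group, and C5 carries a negative formal charge. C8 bears an ethyl group and a hydrogen. On the other partner, C6 bears an ethyl group and C1 a hydrogen. Two bonds form, C8-C1 and C5-C6. C8-N2 drops to a single bond. C1-C6, drawn triple on the left, is drawn double on the right.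

The geometries of the saddle point and of the minima on both sides come from B3LYP-D3(BJ)/def2-SVP, and every other level here is a single point on those geometries. So what is open? How high is the saddle point, what does the choice of starting point do to that number, and what do the other levels give for the barrier and the reaction energy?

Before any energy goes on the board: the level is B3LYP-D3(BJ)/def2-SVP in the gas phase, the energies are given in electronic energy and a barrier is counted from the separated molecules, unless something else is named. The geometry's own level gives a barrier of 0.2 kcal/mol at B3LYP-D3(BJ)/def2-SVP in the gas phase, in electronic energy, above the separated molecules. For the step as a whole we write a reaction energy of -84.8 kcal/mol at B3LYP-D3(BJ)/def2-SVP in the gas phase, in electronic energy, between the separate, relaxed molecules of the two sides.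

Now the second starting point, where the two partners already sit close to each other. There we have a barrier of 4.3 kcal/mol at B3LYP-D3(BJ)/def2-SVP in the gas phase, in electronic energy, above the complex of the two partners. Counted from the complex of the two partners the barrier in electronic energy at B3LYP-D3(BJ)/def2-SVP in the gas phase is 4.1 kcal/mol higher than counted from the separated molecules. The depth of the complex is no sharp number here: in a double-zeta basis close partners borrow each other's basis functions, and that lowers both the complex and the transition state by a few kcal/mol against the separated molecules.

We turn to the single points, taking B3LYP/6-31G(d) next and then ωB97M-V/def2-TZVP. The first of these gives a barrier of 6.3 kcal/mol at B3LYP/6-31G(d)//B3LYP-D3(BJ)/def2-SVP in the gas phase, in electronic energy, above the separated molecules. Beside that barrier we note a reaction energy of -80.5 kcal/mol at B3LYP/6-31G(d)//B3LYP-D3(BJ)/def2-SVP in the gas phase, in electronic energy, between the separate, relaxed molecules of the two sides. Against the geometry's own level, going from B3LYP-D3(BJ)/def2-SVP to B3LYP/6-31G(d)//B3LYP-D3(BJ)/def2-SVP, in electronic energy in the gas phase, raises the barrier, counted from the separated molecules, by 6.1 kcal/mol.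

The second single point gives a barrier of 3.0 kcal/mol at ωB97M-V/def2-TZVP//B3LYP-D3(BJ)/def2-SVP in the gas phase, in electronic energy, above the separated molecules. Next to it on the board goes a reaction energy of -85.5 kcal/mol at ωB97M-V/def2-TZVP//B3LYP-D3(BJ)/def2-SVP in the gas phase, in electronic energy, between the separate, relaxed molecules of the two sides. Against the geometry's own level once again, going from B3LYP-D3(BJ)/def2-SVP to ωB97M-V/def2-TZVP//B3LYP-D3(BJ)/def2-SVP, in electronic energy in the gas phase, raises the barrier, counted from the separated molecules, by 2.8 kcal/mol.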